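Let us read the drawing before anything else. The reactant is `C=[CH:6][O:9]/[C:1](N)=[CH:2]/C`, the product `C=[CH:6][C@@H:2](C)[C:1](N)=[O:9]`. O9 is an ether oxygen between two carbons, each of which is part of a double bond. On one side it holds C6, the inner carbon of a vinyl group. On the other side it holds C1, which also bears an amino group and is doubly bonded to C2. C2 in turn carries a methyl group and one hydrogen.

Which bonds have to change? In the product the vinyl group sits on C2, and O9 is a carbonyl oxygen on C1. Between the two drawings C6-O9 breaks and C2-C6 forms. C2-C1 drops to a single bond, and C1-O9 rises to a double bond. C2 and O9 are both bonded to C1, so the reacting atoms C6, O9, C1 and C2 close a ring of four atoms at the transition state.

What would one say from the structures alone? A forecaster who saw only the drawings reasoned that a ring this small would give poor overlap, so the barrier should be high. The forecaster thought the amino group would make C2 nucleophilic and would steady positive charge on C1. It reasoned that the charge separation arising from this would find no support in the gas phase, so the barrier should stay high. The forecaster judged the driving force to be large, so it expected the forming bond to be long at the saddle point. It reasoned that the breaking bond would have to stretch a good deal to let C6 reach C2. The forecaster concluded that the breaking should be further along than the forming.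

Now the saddle point itself, beginning with distances. The calculation gives lengths of 1.68 Å for C6-O9 and 2.05 Å for C2-C6 at the transition state. On the breaking bond: the forecast of 1.95 Å for C6-O9 came out 0.27 Å too long. On the forming bond: the forecast of 2.10 Å for C2-C6 came out 0.05 Å too long, which counts as a hit.

Distances of a carbon-oxygen and a carbon-carbon bond are awkward to set side by side, and bond orders serve us here; the charges are IAO charges and the bond orders are of Wiberg's kind, in the IAO basis, at B3LYP-D3(BJ)/def2-SVP on the data set's geometries. The calculation gives C6-O9 with a bond order of 0.60 at the transition state and C2-C6 with a bond order of 0.44. How far has each come between the two drawings? The calculation finds that C6-O9 has made 43% of its change in bond order, and C2-C6 has made 43% of its change in bond order. On the two changing bonds: the blind forecast that C6-O9 would be further along than C2-C6 at the transition state does not hold: C2-C6 and C6-O9 are about equally far along at the transition state. On where the saddle point stands between the two sides, this is a central transition state. The two bonds inside the amide-to-be appear as C2-C1 with a bond order of 1.21 at the transition state and C1-O9 with a bond order of 1.27.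

The talk of charge separation makes us ask what the three atoms at the shifting corner carry. The calculation gives a charge of 0.07 e on C6, a charge of -0.31 e on C2 and a charge of -0.40 e on O9.

Only now do we ask how high the climb is. A word on conventions: what follows is electronic energy at B3LYP-D3/TZVP in the gas phase wherever nothing else is named, with each barrier counted from the reactant as the data set optimised it on its own. The RGD1 data set gives the energies, at B3LYP-D3/TZVP; ours, on the set's geometries, are the bond orders and charges, at B3LYP-D3(BJ)/def2-SVP; the set assigned the saddle point to this reaction with a trained classifier, and it reports no path followed from it at a DFT level. The data set lists this step in the opposite direction: the side told here as the reactant is the one that it lists as the product, and the barrier told here is counted from the data set's own energies of the saddle point and of that side.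

For the shift of the vinyl group the calculation gives a barrier in electronic energy at B3LYP-D3/TZVP in the gas phase (above the reactant as the data set optimised it on its own) that comes to 55.9 kcal/mol. On the barrier: the blind forecast of 38.0 kcal/mol for the barrier in electronic energy at B3LYP-D3/TZVP in the gas phase (above the reactant as the data set optimised it on its own) came out 17.9 kcal/mol too low.

How do the two sides compare? The calculation gives a reaction energy in electronic energy at B3LYP-D3/TZVP in the gas phase (between the molecules of the two sides, each as the data set optimised it on its own) that comes to -32.5 kcal/mol. For the way back, from the amide to the vinyl ether, the calculation gives an 88.4 kcal/mol reverse barrier in electronic energy at B3LYP-D3/TZVP in the gas phase (above the product as the data set optimised it on its own).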